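The forecaster in this case could see the structures of the reactant and the products, the bonds that change, the level and the medium; it could see no number from the calculation, neither an energy nor a distance. The step as drawn is `C[C@:7]1(c2cccnc2)[CH2:8][O:3][C:9]1=O>>C[C:7](c1cccnc1)=[C:9]=O.[CH2:8]=[O:3]`. As drawn, from left to right, this step is a [2+2] cycloreversion of a beta-lactone to a ketene and a carbonyl compound.

The reactant, `C[C@:7]1(c2cccnc2)[CH2:8][O:3][C:9]1=O`, holds a four-membered ring. Going round that ring one meets C7, C8, O3 and C9. C7 bears a methyl group and a pyridine ring, C8 is a methylene carbon, and C9 carries the carbonyl oxygen outside the ring. The bonds C7-C8 and O3-C9 break, C7-C9 rises to a double bond in the ketene `CC(=C=O)c1cccnc1`, and C8-O3 rises to a double bond in `C=O`. These drawings leave three questions open: how high the barrier stands, how far each ring bond stretches at the saddle point, and where along the path that saddle point lies.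

The forecaster reasoned that the two fragments would be polar and that the ring would open unevenly. It reasoned that in the reverse direction the carbonyl oxygen would attach to the central ketene carbon ahead of the carbon-carbon closure. That order should leave C7-C8 stretched furthest, while O3-C9 would lag at a shorter distance. The forecaster thought that C8 would take on carbonyl character on its way to formaldehyde. The forecaster assumed that the pyridine ring on C7 would delocalize developing negative charge and would lower the barrier. It thought that the same ring would later conjugate with the ketene. Breaking two ring bonds to unmask a ketene was still expected to be costly. The forecaster concluded that the products would lie well above the closed ring, and that the saddle point should sit late, on the product side.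

The optimised geometries take up these questions in turn, and the ring bonds come first. The path takes the ring's carbon-carbon bond from C7-C8 at 1.55 Å at the reactant end of the path to C7-C8 at 2.33 Å at the transition state. The forecast of 2.25 Å for C7-C8 came out 0.08 Å too short, which counts as a hit. The ring's carbon-oxygen bond runs from O3-C9 at 1.36 Å at the reactant end of the path to O3-C9 at 1.84 Å at the transition state. The forecast of 1.95 Å for O3-C9 came out 0.11 Å too long, which counts as a hit.

Energies enter next. Barriers are counted from the minimum at the reactant end of the path; unless something else is named they are given in electronic energy, in the gas phase, at B3LYP-D3(BJ)/def2-SVP. The step as a whole carries a reaction energy in electronic energy between the minima at the two ends of the path at B3LYP-D3(BJ)/def2-SVP in the gas phase that comes to 29.6 kcal/mol. Continuum media come into the account as well, three of them. Going from the gas phase to a conductor-like polarizable continuum model of toluene at B3LYP-D3(BJ)/def2-SVP, in electronic energy, moves the barrier, counted from the reactant at its lowest located minimum, by 0.6 kcal/mol, which counts as about the same. Going from the gas phase to the SMD (solvation model based on density) continuum model of toluene at B3LYP-D3(BJ)/def2-SVP, in electronic energy, raises the barrier, counted from the reactant at its lowest located minimum, by 1.1 kcal/mol. Going from the gas phase to the SMD (solvation model based on density) continuum model of acetonitrile at B3LYP-D3(BJ)/def2-SVP, in electronic energy, raises the barrier, counted from the reactant at its lowest located minimum, by 1.6 kcal/mol. The barrier itself comes as four values. One is a barrier in electronic energy above the minimum at the reactant end of the path at B3LYP-D3(BJ)/6-31G(d)//B3LYP-D3(BJ)/def2-SVP in the gas phase that comes to 57.2 kcal/mol. Another is a barrier in electronic energy above the minimum at the reactant end of the path at M06-2X/6-31G(d)//B3LYP-D3(BJ)/def2-SVP in the gas phase that comes to 64.8 kcal/mol. The third is a barrier in electronic energy above the minimum at the reactant end of the path at ωB97X-D/def2-SVP//B3LYP-D3(BJ)/def2-SVP in the gas phase that comes to 67.6 kcal/mol. The reference value for this step is a barrier in electronic energy above the minimum at the reactant end of the path at B3LYP-D3(BJ)/def2-SVP in the gas phase that comes to 57.6 kcal/mol. The blind forecast of 42.0 kcal/mol for the barrier in electronic energy above the minimum at the reactant end of the path at B3LYP-D3(BJ)/def2-SVP in the gas phase came out 15.6 kcal/mol too low.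

Bond orders come next, for the position of the saddle point along the path. For what comes now, the bond orders are of Wiberg's kind, in the IAO basis and the charges are IAO charges. The bond order of O3-C9 at the transition state, 0.39, is larger than that of C7-C8, 0.29. The two remaining bonds of the reacting set show C7-C9 with a bond order of 1.32 at the transition state and C8-O3 with a bond order of 1.45. Along the path the bonds change in one stage. C7-C8 has made 70% of its change in bond order at the transition state, and O3-C9 has made 64% of its change in bond order. On average the two breaking bonds stand at 67% of their change in bond order, with a synchronicity of 0.96 at the transition state. For the position along the path, the blind forecast that the transition state would be late holds: the saddle point is late.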